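Which bonds change when this sulfine meets this bromoalkyne, how high is the barrier of the step, and what margin is to be kept for a further reaction of its class? The ring of atoms in which the bonds change is read from the reaction as drawn, `COc1ccc(/[CH:8]=[S+:9]/[O-:4])cc1.C[C:7]#[C:1]Br>>COc1ccc([C@@H:8]2[S:9][O:4][C:7](C)=[C:1]2Br)cc1`: at the saddle point the reacting atoms C8, S9, O4, C7 and C1 form a ring of five atoms. As drawn, from left to right, this step is a 1,3-dipolar cycloaddition of a sulfine (a thiocarbonyl oxide) to an alkyne. The sulfine, `COc1ccc(/[CH:8]=[S+:9]/[O-:4])cc1`, has C8 as its carbon end; C8 bears one hydrogen and a phenyl ring with a methoxy group in the para position. C8 is doubly bonded to S9, which carries a formal positive charge, and S9 is singly bonded to O4, which carries a formal negative charge. The alkyne, `C[C:7]#[C:1]Br`, has one substituent on each end of the triple bond C1-C7: C7 bears a methyl group and C1 bears a bromine atom. Two bonds form between the two molecules: C8-C1 joins the carbon end of the sulfine to the bromine-bearing alkyne carbon, and O4-C7 joins the oxygen end to the methyl-bearing alkyne carbon. In the same step, C8-S9 drops to a single bond and C1-C7 drops from a triple to a double bond. The product, `COc1ccc([C@@H:8]2[S:9][O:4][C:7](C)=[C:1]2Br)cc1`, holds a new ring closed by these two new bonds, and it carries no formal charges. In it C8 is a stereocentre bearing hydrogen, the aryl group, S9 and C1; S9 bears C8 and O4; O4 bears S9 and C7; C7 bears the methyl group and O4; and C1 bears the bromine atom and C8, with a double bond between C1 and C7. Both barriers count from the separated molecules, at B3LYP-D3(BJ)/def2-SVP, with geometries and harmonic frequencies of that level, as ideal gases at 298.15 K and 1 atm each; in this class two molecules meet at the saddle point. The Gibbs free energy of activation is the electronic barrier plus the changes in zero-point energy and thermal enthalpy, plus the entropy term, which is minus the temperature times the change in entropy. This reaction's barrier: 8.4 kcal/mol in electronic energy, 21.6 kcal/mol in free energy; the correction is +13.2 kcal/mol. Two molecules become one unit at the saddle point, so free motion turns into vibration: the entropy term alone comes to +12.7 kcal/mol. 615 reactions counted for the class: a median correction of +13.8 kcal/mol, four in five between +12.6 kcal/mol and +15.3 kcal/mol; here it lies inside that range. A margin of 1.5 kcal/mol around the electronic barrier plus 13.8 kcal/mol took in at least four in five of these reactions: keep it for a further reaction. This reaction's own sum, 22.2 kcal/mol, misses the computed 21.6 kcal/mol by 0.6 kcal/mol: inside the margin. Oxidised sulfur needs a larger basis than def2-SVP. With the geometries unchanged, a better level, ωB97M-V/def2-TZVP, gives this step an electronic barrier of 17.7 kcal/mol.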